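`CC/[N:9]=[C:7](\C)[O:5][C:6](=O)c1cccc(Cl)c1`

What can be read off before anything else? N9 carries an ethyl group and stands double-bonded to C7; C7 carries a methyl group and O5; and O5 is bonded to C6, a carbonyl carbon that bears a benzene ring with one chlorine on it. The step as drawn is `CC/[N:9]=[C:7](\C)[O:5][C:6](=O)c1cccc(Cl)c1>>CC[N:9]([C:7](C)=[O:5])[C:6](=O)c1cccc(Cl)c1`. As drawn, from left to right, this step is a Mumm rearrangement.

What has to change? The drawing settles that much. N9-C6 forms and O5-C6 breaks, so the acyl group moves from oxygen to nitrogen. C7-O5 rises to a double bond and C7-N9 drops to a single bond.

What would that cost? The forecaster pictured the lone pair on N9 attacking C6. The forecaster judged that the main cost would lie in bending N9 toward C6 and in pyramidalizing C6. It reasoned that conjugation would be lost on the way as well. The forecaster expected the chlorine to make C6 somewhat more electrophilic and the attack easier. The aryl ring itself should slightly resist the attack. And where should the step end? The forecaster reasoned that the product would trade a carbon-nitrogen double bond and an ester linkage for a carbon-oxygen double bond and an amide linkage. It reasoned that this trade would be a clear gain.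

So how high is the barrier, and counted how? A number needs its terms: unless something else is named, an energy here is an electronic energy at ωB97M-V/def2-TZVP on geometries from B3LYP-D3(BJ)/def2-SVP in the gas phase and a barrier is counted from the reactant at its lowest located minimum. On those terms the calculation arrives at a barrier that comes to 20.8 kcal/mol in electronic energy above the reactant at its lowest located minimum at ωB97M-V/def2-TZVP//B3LYP-D3(BJ)/def2-SVP in the gas phase. Concerning the height of the saddle point, the blind forecast of 27.0 kcal/mol for the barrier in electronic energy above the reactant at its lowest located minimum at ωB97M-V/def2-TZVP//B3LYP-D3(BJ)/def2-SVP in the gas phase was 6.2 kcal/mol too high.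

Can the count start elsewhere? The path has its own end to start from, and there the calculation places a barrier that comes to 18.6 kcal/mol in electronic energy above the minimum at the reactant end of the path at ωB97M-V/def2-TZVP//B3LYP-D3(BJ)/def2-SVP in the gas phase.

Does the number depend on the level? On the geometries optimised at B3LYP-D3(BJ)/def2-SVP, the saddle point's and those of the minima on both sides, the barrier in electronic energy above the reactant at its lowest located minimum in the gas phase comes to 20.1 kcal/mol at B3LYP-D3(BJ)/def2-SVP, 20.0 kcal/mol at B3LYP-D3(BJ)/6-31G(d), 20.0 kcal/mol at B3LYP-D3(BJ)/def2-TZVP, 18.6 kcal/mol at PBE0-D3(BJ)/def2-TZVP and 20.8 kcal/mol at ωB97M-V/def2-TZVP. What does each change amount to on its own? Take the basis set: set against B3LYP-D3(BJ)/def2-SVP, B3LYP-D3(BJ)/6-31G(d)//B3LYP-D3(BJ)/def2-SVP moves the barrier, counted from the reactant at its lowest located minimum, by 0.1 kcal/mol: the two values count as about the same; both barriers are in electronic energy in the gas phase. A second basis set can be tried as well: set against B3LYP-D3(BJ)/def2-SVP, B3LYP-D3(BJ)/def2-TZVP//B3LYP-D3(BJ)/def2-SVP moves the barrier, counted from the reactant at its lowest located minimum, by 0.1 kcal/mol: the two values count as about the same; both barriers are in electronic energy in the gas phase. Then the functional: set against B3LYP-D3(BJ)/def2-SVP, PBE0-D3(BJ)/def2-TZVP//B3LYP-D3(BJ)/def2-SVP lowers the barrier, counted from the reactant at its lowest located minimum, by 1.5 kcal/mol; both barriers are in electronic energy in the gas phase.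

Last, what do continuum surroundings do to the barrier? Going from the gas phase to a conductor-like polarizable continuum model of acetonitrile at B3LYP-D3(BJ)/def2-SVP, in electronic energy, lowers the barrier, counted from the reactant at its lowest located minimum, by 2.3 kcal/mol, and going from the gas phase to the SMD (solvation model based on density) continuum model of acetonitrile at B3LYP-D3(BJ)/def2-SVP, in electronic energy, lowers the barrier, counted from the reactant at its lowest located minimum, by 2.6 kcal/mol. The second solvent comes next: going from the gas phase to a conductor-like polarizable continuum model of toluene at B3LYP-D3(BJ)/def2-SVP, in electronic energy, lowers the barrier, counted from the reactant at its lowest located minimum, by 1.2 kcal/mol, and going from the gas phase to the SMD (solvation model based on density) continuum model of toluene at B3LYP-D3(BJ)/def2-SVP, in electronic energy, lowers the barrier, counted from the reactant at its lowest located minimum, by 1.8 kcal/mol.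

Where does the step lead, then? It ends at `CCN(C(C)=O)C(=O)c1cccc(Cl)c1`. The step has a reaction energy that comes to -14.2 kcal/mol in electronic energy between the reactant and the product, each at its lowest located minimum at ωB97M-V/def2-TZVP//B3LYP-D3(BJ)/def2-SVP in the gas phase. The blind forecast of -13.0 kcal/mol for the reaction energy in electronic energy between the reactant and the product, each at its lowest located minimum at ωB97M-V/def2-TZVP//B3LYP-D3(BJ)/def2-SVP in the gas phase was 1.2 kcal/mol too high, which counts as a hit. The path shows a reaction energy that comes to -14.6 kcal/mol in electronic energy between the minima at the two ends of the path at ωB97M-V/def2-TZVP//B3LYP-D3(BJ)/def2-SVP in the gas phase. The calculation gives a reaction energy that comes to -15.7 kcal/mol in electronic energy between the minima at the two ends of the path at B3LYP-D3(BJ)/def2-SVP in the gas phase.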